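`Fc1ccccc1[C:5]1=[CH:1][C@@H:2]2[CH:4]=[CH:7][C@H:9]1[CH2:6][CH2:8]2`

A fluorophenyl group sits on C5, one end of the C1-C5 double bond, with its fluorine on the ring carbon next to the point of attachment; every other reacting carbon carries hydrogen alone. The whole step as drawn is `Fc1ccccc1[C:5]1=[CH:1][C@@H:2]2[CH:4]=[CH:7][C@H:9]1[CH2:6][CH2:8]2>>Fc1ccccc1-[c:5]1[cH:1][cH:2][cH:4][cH:7][cH:9]1.[CH2:6]=[CH2:8]`. Reading the reactant from its labels, C2 and C9 are the two bridgeheads, each with one hydrogen. C2 is bonded to C1, C4 and C8, and C9 is bonded to C5, C7 and C6. Three two-carbon bridges span the bridgeheads. One bridge is the C1-C5 double bond, with C1 on C2 and C5 on C9. Another is the C7-C4 double bond, with C4 on C2 and C7 on C9. The remaining bridge is the saturated pair C6 and C8, with C8 on C2 and C6 on C9. Any two bridges make a six-membered ring with the bridgeheads, so the skeleton holds three such rings.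

The product side says what has to happen. One molecule goes in and two come out. C2-C8 breaks and C9-C6 breaks, and the saturated bridge leaves as ethene. C6-C8 rises to a double bond. The six carbons C5, C1, C2, C4, C7 and C9 stay behind as a phenyl ring bonded to the fluorophenyl group at C5, which makes the product a fluorobiphenyl. In that ring C2-C1, C2-C4, C5-C9 and C9-C7, drawn single in the reactant, gain double-bond character. C2 and C9 keep their hydrogens, and no hydrogen moves in this step.

How high is the barrier for losing ethene from this skeleton?

Each number in a solvent rests on single points at the gas-phase geometries, in electronic energy at B3LYP-D3(BJ)/def2-SVP, and is set against the gas phase; the barrier is counted from the minimum at the reactant end of the path; up to 0.5 kcal/mol counts as about the same. The calculation finds a barrier of 29.3 kcal/mol in the gas phase. The conductor-like model lowers the barrier by 0.3 kcal/mol in acetonitrile and lowers it by 0.2 kcal/mol in toluene: both count as about the same as in the gas phase. SMD raises the barrier by 0.3 kcal/mol in acetonitrile and raises it by 0.6 kcal/mol in toluene: the first counts as about the same as in the gas phase. For toluene SMD leaves the barrier 0.8 kcal/mol above the conductor-like model's, the larger of the two gaps between the models. The charges are IAO charges. The labelled atoms are the six carbons of the new phenyl ring, C1, C2, C4, C5, C7 and C9, and the two bridge carbons C6 and C8; at them C2-C8 and C9-C6 break, C6-C8 rises to a double bond, C2-C1, C2-C4, C5-C9 and C9-C7 gain double-bond character, and C1-C5 and C7-C4 give up double-bond character. At the transition state the labelled atoms bear about as much charge, signs aside, as at the reactant end of the path. In every 100 steps computed alike whose labelled atoms bear about as much charge, signs aside, at the transition state, acetonitrile in the conductor-like model lowers the barrier in 51, raises it in 16 and leaves it about the same in 33: this step belongs to the 33 with about the same barrier; in SMD acetonitrile leaves this step's barrier about the same.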